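`CO[B:6](OC)[CH2:5][C:7]#[C:4]C#N.FC(F)(F)[CH:1]=[O:9]`

The ring in which the bonds change at the saddle point has six atoms, C1, O9, B6, C5, C7 and C4, and it belongs to the reaction `CO[B:6](OC)[CH2:5][C:7]#[C:4]C#N.FC(F)(F)[CH:1]=[O:9]>>CO[B:6](OC)[O:9][C@@H:1](C(F)(F)F)[C:4](C#N)=[C:7]=[CH2:5]`. Two molecules stand on the left. In `CO[B:6]([CH2:5][C:7]#[C:4]C#N)OC` the boron atom B6 carries two methoxy groups and the methylene carbon C5; C5 is attached to C7, C7 is triply bonded to C4, and C4 bears the cyano group. In `[O:9]=[CH:1]C(F)(F)F` the carbonyl carbon C1 bears a hydrogen and the trifluoromethyl group, and its oxygen is O9. Reading across to `[CH2:5]=[C:7]=[C:4](C#N)[C@@H:1]([O:9][B:6](OC)OC)C(F)(F)F`, two bonds form, C4-C1 and B6-O9, and one breaks, C5-B6. O9-C1 drops to a single bond, C7-C5 rises to a double bond, and C4-C7 drops to a double bond. C7 now stands between two double bonds, and B6 carries three oxygen atoms. The step drawn here, read from left to right, is a propargylboration of an aldehyde, in which the far end of the triple bond takes the carbonyl carbon over a ring of six.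

The saddle point and the minima on both sides were optimised at B3LYP-D3(BJ)/def2-SVP. Three other levels enter as single points on those structures: B3LYP/6-31G(d), ωB97M-V/def2-TZVP and ωB97X-D/6-311+G(d,p). How high does the saddle point stand above the separated molecules, and how far does that number differ from one level to the next? Energies are given in electronic energy at B3LYP-D3(BJ)/def2-SVP in the gas phase and a barrier is counted from the separated molecules, unless something else is named. Starting from the level of the optimisation, what does each single point do to the barrier? For the first of the three, set against B3LYP-D3(BJ)/def2-SVP, B3LYP/6-31G(d)//B3LYP-D3(BJ)/def2-SVP raises the barrier, counted from the separated molecules, by 8.3 kcal/mol; both barriers are in electronic energy in the gas phase. For the second, set against B3LYP-D3(BJ)/def2-SVP, ωB97M-V/def2-TZVP//B3LYP-D3(BJ)/def2-SVP raises the barrier, counted from the separated molecules, by 6.0 kcal/mol; both barriers are in electronic energy in the gas phase. For the third, set against B3LYP-D3(BJ)/def2-SVP, ωB97X-D/6-311+G(d,p)//B3LYP-D3(BJ)/def2-SVP raises the barrier, counted from the separated molecules, by 9.5 kcal/mol; both barriers are in electronic energy in the gas phase.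

Now the barriers themselves, in the same order. The optimised structures give a barrier that comes to 4.6 kcal/mol above the separated molecules, in electronic energy at B3LYP-D3(BJ)/def2-SVP in the gas phase. The first single point yields a barrier that comes to 12.9 kcal/mol above the separated molecules, in electronic energy at B3LYP/6-31G(d)//B3LYP-D3(BJ)/def2-SVP in the gas phase. The second yields a barrier that comes to 10.6 kcal/mol above the separated molecules, in electronic energy at ωB97M-V/def2-TZVP//B3LYP-D3(BJ)/def2-SVP in the gas phase. The third yields a barrier that comes to 14.1 kcal/mol above the separated molecules, in electronic energy at ωB97X-D/6-311+G(d,p)//B3LYP-D3(BJ)/def2-SVP in the gas phase.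

What remains is the energy gap between the two ends of the step, taken level by level. The optimised structures give a -49.6 kcal/mol reaction energy between the separate, relaxed molecules of the two sides, in electronic energy at B3LYP-D3(BJ)/def2-SVP in the gas phase. The first single point yields a -43.2 kcal/mol reaction energy between the separate, relaxed molecules of the two sides, in electronic energy at B3LYP/6-31G(d)//B3LYP-D3(BJ)/def2-SVP in the gas phase. The second yields a -48.5 kcal/mol reaction energy between the separate, relaxed molecules of the two sides, in electronic energy at ωB97M-V/def2-TZVP//B3LYP-D3(BJ)/def2-SVP in the gas phase. The third yields a -44.9 kcal/mol reaction energy between the separate, relaxed molecules of the two sides, in electronic energy at ωB97X-D/6-311+G(d,p)//B3LYP-D3(BJ)/def2-SVP in the gas phase.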